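Which bonds change in the step `C1CC([C:5]2=[CH:7][C:2](=[O:8])[C:1](=[O:6])[O:10]2)C1>>C1CC([C:5]([CH:7]=[C:2]=[O:8])=[O:10])C1.[C-:1]#[O+:6]`, and what stands at the reacting atoms?

The step drawn here, read from left to right, is a loss of carbon monoxide from a furan-2,3-dione to an alpha-oxoketene.

Two bonds have to be broken, O10-C1 and C1-C2, and no new bond is made between atoms that were apart. In the five-membered ring of `[O:8]=[C:2]1[CH:7]=[C:5](C2CCC2)[O:10][C:1]1=[O:6]`, C1 stands between O10 and C2 and carries O6 by a double bond. C1 leaves with O6 as carbon monoxide, `[C-:1]#[O+:6]`, where C1-O6 is drawn as a triple bond, with a formal negative charge on C1 and a formal positive charge on O6. The remaining ring atoms, O10, C5, C7 and C2, form the open chain of `[O:8]=[C:2]=[CH:7][C:5](=[O:10])C1CCC1`. O10-C5 rises to a double bond, giving a ketone carbonyl at C5. C7-C5 drops to a single bond. C2-C7 rises to a double bond, and C2, a ketone carbonyl carbon in the ring, becomes the ketene carbon, double-bonded to both C7 and O8. C5 carries a cyclobutyl group, and C7 carries one hydrogen.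

Nothing was optimised in a solvent model: the gas-phase geometries are kept, and the energy in such a model is computed on them as they are; one level serves throughout, B3LYP-D3(BJ)/def2-SVP, and the energies are electronic; the zero of every barrier is the reactant at its lowest located minimum. This step's barrier stands at 32.8 kcal/mol in a conductor-like polarizable continuum model of acetonitrile and at 34.0 kcal/mol in the SMD (solvation model based on density) continuum model of acetonitrile; the shift with the change of model is +1.2 kcal/mol. Across the 368 steps counted in this class, the same change of model shifts the barrier by +1.2 kcal/mol in the median, and by +0.9 kcal/mol to +1.5 kcal/mol in eight of ten; this step, itself counted, lies within that span. For a further step that belongs to this class, to get the barrier in the SMD model of acetonitrile, add 1.2 kcal/mol to the one in the conductor-like model of acetonitrile, the margin being 0.3 kcal/mol (so far does the span reach from its median); the margin tells how well the one model's barrier can stand in for the other's, nothing on either model's accuracy. Put to this step, the rule gives 32.8 kcal/mol plus 1.2 kcal/mol, or 34.0 kcal/mol: to the tenth the barrier computed in the SMD model of acetonitrile; the barrier in the conductor-like model of acetonitrile, left as it is, lies 1.2 kcal/mol from the value computed in the SMD model of acetonitrile.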